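`C[Se:1]c1ccc(C(F)(F)F)cc1.C[C@@:4]1(C(F)(F)F)[O:3][O:2]1`

Selenium, Se1, carries a methyl group and an aryl ring, and that ring bears a trifluoromethyl group para to Se1. The other molecule is a three-membered ring of O2, O3 and C4, and C4 carries a methyl group and a trifluoromethyl group. The reaction as drawn is `C[Se:1]c1ccc(C(F)(F)F)cc1.C[C@@:4]1(C(F)(F)F)[O:3][O:2]1>>C[Se@@:1](c1ccc(C(F)(F)F)cc1)=[O:3].C[C:4](C(F)(F)F)=[O:2]`.

As drawn, from left to right, this step is an oxidation of a selenide to the selenoxide by a dioxirane.

Three bonds must change as drawn: Se1-O3 forms, O3-O2 breaks and O3-C4 breaks. O2 stays on C4, and O2-C4 rises to a double bond.

From these structures the forecaster reasoned that the lone pair on selenium would attack O3 along the axis of the weak O3-O2 bond. The trifluoromethyl group on C4 should make the ring oxygens more electrophilic and lower the barrier. The group on the aryl ring should make selenium a slightly weaker nucleophile and raise the barrier. The forecaster concluded that the effect at C4 would outweigh the effect at selenium. The forecaster reasoned that a very exothermic step should reach its transition state early. The forecaster expected Se1-O3 to start forming before O3-C4 was seriously disturbed. O3-C4 should then break only behind the saddle point. The forecaster pictured two consecutive stages through one transition state. The first should join selenium to O3 and rupture O3-O2, and the second should expel the ketone.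

Now the calculation. The setting, unless another is named: electronic energy, B3LYP-D3(BJ)/def2-SVP, the gas phase, with a barrier measured from the complex of the two partners. By bond order is meant the Wiberg bond order in the IAO basis. Three labels, Se1-O3, O3-O2 and O3-C4, carry the account of the path from here on.

Where does the transition state lie? The transition state lies at 16% of the stretch of the path in which the bonds change. The blind forecast that the transition state would be early holds: early or late is judged here by the bond orders: on average the three forming and breaking bonds have come 16% of their way at the transition state (early under 40%, late over 60%), which makes it early; the place on the way, in per cent of the stretch, is a second measure.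

How high does the saddle point stand? The calculation gives a barrier of 9.4 kcal/mol at ωB97M-V/def2-TZVP//B3LYP-D3(BJ)/def2-SVP in the gas phase, in electronic energy, above the complex of the two partners. Beside it stands a barrier of 1.9 kcal/mol at B3LYP-D3(BJ)/def2-SVP in the gas phase, in electronic energy, above the complex of the two partners. The blind forecast of 9.0 kcal/mol for the barrier in electronic energy above the complex of the two partners at B3LYP-D3(BJ)/def2-SVP in the gas phase lies 7.1 kcal/mol over the calculated value.

The bonds to look at now are O3-O2 and Se1-O3: 26% of the way along the stretch of the path in which the bonds change, the electronic energy at B3LYP-D3(BJ)/def2-SVP in the gas phase lies 1.5 kcal/mol above the complex of the two partners; Se1-O3 measures 2.35 Å (bond order 0.37), O3-O2 measures 1.83 Å (0.55), O3-C4 measures 1.40 Å (0.91).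

Do the bonds change together or one after the other? Along the path O3-O2 changes before O3-C4. On the sequence at Se1, the blind forecast that Se1-O3 would change before O3-C4 along the path has the numbers leaning for it: they put Se1-O3 ahead, though not by enough on every measure for a firm call. The forecast that the path would run in two stages holds: the path runs in two stages through a single transition state, with no minimum between them.

Now O3-C4 is the bond to read: 75% of the way along the stretch of the path in which the bonds change, the electronic energy at B3LYP-D3(BJ)/def2-SVP in the gas phase lies 21.2 kcal/mol below the complex of the two partners; Se1-O3 measures 1.67 Å (bond order 1.07), O3-O2 measures 2.45 Å (0.08), O3-C4 measures 1.99 Å (0.19).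

At 75% of that stretch the path is not yet at its end: the energy there lies 15.6 kcal/mol above the minimum at the product end of the path. The whole step carries a -36.8 kcal/mol reaction energy at B3LYP-D3(BJ)/def2-SVP in the gas phase, in electronic energy, between the minima at the two ends of the path.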